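This case is a single rearrangement, drawn as `COC(=O)Oc1cccc[c:9]1[N+:3]#[C-:7]>>COC(=O)Oc1cccc[c:9]1[C:7]#[N:3]`. The reactant, `[C-:7]#[N+:3][c:9]1ccccc1OC(=O)OC`, is a benzene ring with two substituents on neighbouring carbons. The ring has six carbons, four of which carry hydrogen. One substituent is an isocyano group, bonded to the ring through its nitrogen: N3 sits on C9, and C7 is the terminal carbon of the group, attached to N3 alone. The other substituent is a methyl carbonate group, which stands through one of its oxygens on the ring carbon next to C9. That group flanks the reacting atoms and is no part of them: as drawn, none of its bonds changes on the way to the product, `COC(=O)Oc1cccc[c:9]1[C:7]#[N:3]`. In the product, the same ring carbon carries a cyano group, bonded through carbon: C7 sits on C9, and N3 is the terminal atom, attached to C7 alone. Setting the two drawings side by side, C9-C7 forms and C9-N3 breaks, one bond of each kind. N3 and C7 stay joined to each other by a triple bond on both sides of the arrow, so the drawings differ by which end of that unit is attached to C9. In the reactant, C7 and C9 are not bonded; each is bonded to N3, so the new bond joins two atoms that share a neighbour. The drawing of the reactant carries a formal positive charge on N3 and a formal negative charge on C7, and the drawing of the product carries neither. No atom enters or leaves and no hydrogen moves, and the two structures are isomers. C9 carries one substituent on each side of the arrow, and the ring keeps all its other attachments. How high is the barrier to this change of attachment?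

Energies are electronic, at B3LYP-D3(BJ)/def2-SVP; the barrier is counted from the minimum at the reactant end of the path; each number in a solvent rests on single points at the gas-phase geometries and is set against the gas phase; 0.5 kcal/mol or less counts as about the same. For the rearrangement of the isocyano group into the cyano group, the calculation finds a barrier of 41.6 kcal/mol in the gas phase. For acetonitrile, the conductor-like model raises the barrier by 0.4 kcal/mol; SMD lowers it by 0.3 kcal/mol: both count as about the same as in the gas phase. For toluene, the conductor-like model raises the barrier by 0.2 kcal/mol; SMD lowers it by 0.1 kcal/mol: both count as about the same as in the gas phase. Acetonitrile and toluene leave the barrier about where the other does, 0.2 kcal/mol apart, both in the conductor-like model. Charges are IAO charges. The labelled atoms are C9, the ring carbon, N3, the nitrogen of the isocyano group, and C7, the terminal carbon of that group; at them C9-C7 forms and C9-N3 breaks. The labelled atoms bear about as much charge, whatever its sign, at the transition state as at the reactant end of the path. Of every 100 steps computed alike whose labelled atoms bear about as much charge, signs aside, at the transition state, acetonitrile in the conductor-like model lowers the barrier in 54, leaves it about the same in 33 and raises it in 13: this step is one of the 33 with about the same barrier; in SMD acetonitrile leaves this step's barrier about the same.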